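Student: What happens at the reacting atoms of this sulfur compound, and how high is its barrier?

Tutor: Begin with the groups in the drawing: `C[S@:5](=[O:9])[S:8][CH2:4]c1cc(F)cc(F)c1>>C[S:5][OH:9].Fc1cc(F)cc([CH:4]=[S:8])c1`. In the reactant `C[S@:5](=[O:9])[S:8][CH2:4]c1cc(F)cc(F)c1`, S5 carries a methyl group, a double bond to O9 and a single bond to S8, and the drawing fixes the configuration at S5. S8 links S5 to C4, a methylene carbon. C4 carries H4, a second hydrogen and a phenyl ring with fluorine at both meta positions. The step drawn here, read from left to right, is a syn elimination of a thiosulfinate over five centres, giving a thiocarbonyl compound and a sulfenic acid.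

Now take the bonds one at a time. H4-C4 breaks, H4-O9 forms, and S8-S5 breaks. At the saddle point, H4, O9, S5, S8 and C4 form a ring of five atoms. S5-O9 drops to a single bond, which gives the sulfenic acid `C[S:5][OH:9]`: S5 now bears the methyl group and O9, and O9 bears the former H4. C4-S8 rises to a double bond, which gives the thiocarbonyl compound `Fc1cc(F)cc([CH:4]=[S:8])c1`: C4 now bears one hydrogen and the ring.

B3LYP-D3(BJ)/def2-SVP, gas phase, for energies, geometries and harmonic frequencies alike; in this class one molecule passes through the saddle point, and both barriers count from the reactant at its lowest located minimum. At absolute zero the vibrations still hold energy, the zero-point energy; its change up to the saddle point corrects the electronic barrier. For this step the calculation gives 14.9 kcal/mol in electronic energy and 11.2 kcal/mol with zero-point energy: its correction is -3.7 kcal/mol. Four in five of 32 counted steps of the class show a correction from -3.7 kcal/mol to -3.3 kcal/mol, median -3.6 kcal/mol; this step's correction lies at the lower end of that range. An estimate for a further step of the class: its electronic barrier with 3.6 kcal/mol taken off, give or take 0.3 kcal/mol; at least four counted steps in five bear that out. Here: 11.3 kcal/mol with the median correction, 11.2 kcal/mol by the calculation: 0.1 kcal/mol apart, inside the margin. The def2-SVP basis is too small for the bonds of oxidised sulfur. This step's electronic barrier is better taken from ωB97M-V/def2-TZVP, which on the same geometries gives 25.0 kcal/mol.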